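What barrier and what transition state belong to the step `FC(F)[CH2:3][OH:8].CC(C)[N:7]=[CH2:6]>>FC(F)[CH:3]=[O:8].CC(C)[NH:7][CH3:6]`? On seeing the structures the forecaster reasoned that the difluoromethyl group on C3 would pull electron density away from that carbon and leave H3 a poorer hydride. As drawn, from left to right, this step is an uncatalysed transfer of two hydrogens from an alcohol to an imine. Partner A is `[OH:8][CH2:3]C(F)F`, which bears H8, C3, H3 and O8, and partner B is `[CH2:6]=[N:7]C(C)C`, which bears C6 and N7. In partner A, C3 carries O8, H3 and the difluoromethyl group, and O8 carries H8. In partner B, N7 carries the isopropyl group and is double-bonded to C6, a methylene end. The drawing has H3-C6 and H8-N7 form, while H3-C3 and O8-H8 break; C3-O8 rises to a double bond and C6-N7 drops to a single bond.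

The isopropyl group on N7 was expected to raise the basicity of that nitrogen and to help the proton transfer. At the transition state H8 should sit closer to N7 than to O8, and H3 should sit near the midpoint between C3 and C6. The forecaster judged the hydride transfer to be the difficult part of the step, and it reasoned that nothing would stabilise the charge separation in a neutral ring; these two points should fix the height of the barrier. The forecaster reasoned that the aldehyde formed would be less stable than a normal aldehyde, so that the step should be roughly thermoneutral. Roughly thermoneutral energetics and both hydrogens near their midpoints should give a central transition state.

The calculation can now answer item by item, and the shape of the path comes first. The path has a single stage. The saddle point on that path has a single imaginary frequency of 760i cm-1.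

The geometry of the moving hydrogens is the next question, starting with the proton. The path ends with H8-N7 at 1.02 Å at the product end of the path, and the saddle point has H8-N7 at 1.09 Å at the transition state. The forecast of 1.25 Å for H8-N7 turned out 0.16 Å too long. The bond that H8 leaves is O8-H8. The optimised structure gives O8-H8 at 0.99 Å at the reactant end of the path, and then O8-H8 at 1.52 Å at the transition state.

The hydrogen on C3 comes next. The reactant holds H3-C3 at 1.11 Å at the reactant end of the path, and the saddle point holds H3-C3 at 1.26 Å at the transition state. The forecast of 1.35 Å for H3-C3 turned out 0.09 Å too long, which counts as a hit. On the receiving carbon, the computed structure has H3-C6 at 1.57 Å, and the path ends with H3-C6 at 1.12 Å at the product end of the path. The forecast put H3 near the midpoint, but at the transition state it sits closer to C3 than to C6.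

Lengths alone leave open how far each bond has come, and bond orders address that. Here the bond orders are of Wiberg's kind, in the IAO basis and the charges are IAO charges, at B3LYP-D3(BJ)/def2-SVP. The two bonds between heavy atoms show a bond order of 1.32 for C3-O8 at the transition state and a bond order of 1.47 for C6-N7. On the side of the proton, H8-N7 has made 73% of its change in bond order, and O8-H8 has made 75% of its change in bond order. On the side of the other hydrogen, H3-C6 has made 33% of its change in bond order, and H3-C3 has made 35% of its change in bond order. Over the whole set, the four forming and breaking bonds have made 54% of their change in bond order on average, with a synchronicity of 0.75 at the transition state. The blind forecast that the transition state would be central holds: this is a central transition state.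

The energies remain to be settled. Throughout, unless the sentence names something else, read every energy as electronic energy with zero-point energy at PBE0-D3(BJ)/def2-TZVP on geometries from B3LYP-D3(BJ)/def2-SVP in the gas phase and every barrier as measured from the separated molecules. Between the two sides of the equation, the calculation places a 0.6 kcal/mol reaction energy in electronic energy with zero-point energy between the separate, relaxed molecules of the two sides at PBE0-D3(BJ)/def2-TZVP//B3LYP-D3(BJ)/def2-SVP in the gas phase.

How the climb is built can be read from the two partners at the saddle point. Here the electronic distortion energy of partner B at B3LYP-D3(BJ)/def2-SVP in the gas phase, 9.2 kcal/mol, is smaller than that of partner A, 80.6 kcal/mol. The 80.6 kcal/mol of electronic energy to distort partner A, the 9.2 kcal/mol of electronic energy to distort partner B and the electronic interaction energy of -73.6 kcal/mol between them add up to the barrier of 16.2 kcal/mol in electronic energy above the separated molecules at B3LYP-D3(BJ)/def2-SVP in the gas phase.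

The climb itself comes out as a barrier that comes to 19.9 kcal/mol in electronic energy with zero-point energy above the separated molecules at PBE0-D3(BJ)/def2-TZVP//B3LYP-D3(BJ)/def2-SVP in the gas phase. The blind forecast of 36.0 kcal/mol for the barrier in electronic energy with zero-point energy above the separated molecules at PBE0-D3(BJ)/def2-TZVP//B3LYP-D3(BJ)/def2-SVP in the gas phase turned out 16.1 kcal/mol too high. For steps of this kind the more reliable ωB97M-V/def2-TZVP puts the barrier about 7 kcal/mol higher than PBE0-D3(BJ)/def2-TZVP does.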